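`Clc1cccc(-[c:1]2[n:3][n:4][n:9](-c3ccccc3)[n:2]2)c1`

A chlorophenyl group sits on C1, with its chlorine meta to the link, and a plain phenyl group sits on N9 in `Clc1cccc(-[c:1]2[n:3][n:4][n:9](-c3ccccc3)[n:2]2)c1>>Clc1cccc([C:1]#[N+:2][N-:9]c2ccccc2)c1.[N:3]#[N:4]`. The step drawn here, read from left to right, is a loss of dinitrogen from a 2-substituted tetrazole to a nitrile imine.

The left side is one molecule, `Clc1cccc(-[c:1]2[n:3][n:4][n:9](-c3ccccc3)[n:2]2)c1`, with a five-membered ring of one carbon and four nitrogens, drawn with no formal charges. Going round it, the atoms run C1, N3, N4, N9, N2 and back to C1. C1 is the one ring carbon and carries no hydrogen: its three neighbours are N2, N3 and a carbon of the chlorophenyl ring. N9 also has three neighbours: N2, N4 and a carbon of the phenyl ring. N2, N3 and N4 carry no substituent.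

Two bonds break, C1-N3 and N9-N4, and these are the two links that tie the N3-N4 pair into the ring. The right side has no bond between atoms that were apart on the left. C1-N2 and N3-N4 are ring bonds on the left, and each is drawn as a triple bond on the right.

The right side holds two molecules. One is dinitrogen, `[N:3]#[N:4]`, made of N3 and N4 alone. The other, `Clc1cccc([C:1]#[N+:2][N-:9]c2ccccc2)c1`, is an open chain of C1, N2 and N9 with an aryl ring at each end: the chlorophenyl ring on C1 and the phenyl ring on N9. In this chain, N2 carries a positive formal charge and N9 a negative one.

The energies are electronic, in the gas phase; reaction energies are differences between the separate, relaxed molecules of the two sides; only the level of the energy changes: the geometries are those of B3LYP-D3(BJ)/def2-SVP. For this step the calculation gives a reaction energy of 18.5 kcal/mol at M06-2X/def2-TZVP and of 24.0 kcal/mol at ωB97M-V/def2-TZVP, a shift of +5.5 kcal/mol. Within the class, over 274 counted steps, shifts run from +3.0 kcal/mol to +5.4 kcal/mol in eight cases of ten, with a median of +3.6 kcal/mol; this step is among those counted and lies over that span. With a further step of this class in hand, the reaction energy at ωB97M-V/def2-TZVP is estimated as the one at M06-2X/def2-TZVP plus 3.6 kcal/mol, allowing 1.8 kcal/mol, that span's farthest reach from its median; the margin is on the shift between the two levels alone, not on how accurate either level is. Applied to this step, the rule turns 18.5 kcal/mol into 22.1 kcal/mol (plus 3.6 kcal/mol), against 24.0 kcal/mol at ωB97M-V/def2-TZVP; the difference, 1.9 kcal/mol, is outside the margin.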